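In `C[C:7](/N=C\[CH:1]([C:6]#N)[NH2:5])=[O:9]` two bonds form and two break on the way to `[H]/[N:5]=[CH:1]/C=N\[C:7](C)([OH:9])[C:6]#N`. The cyano carbon C6 leaves C1, so C1-C6 breaks, and it is taken up by the acetyl carbon C7, so C7-C6 forms. In the same step the hydrogen H5 passes from the amino nitrogen to the acetyl oxygen: N5-H5 breaks and O9-H5 forms. As drawn, C1-N5 rises to a double bond and C7-O9 drops to a single bond, and the reacting atoms form a ring of six atoms at the transition state. Which other reactions change the same bonds, and what do their barriers say about this one before its own saddle point is located?

The class is defined by the bonds that form, break and change their bond order (C7-C6 and O9-H5 form, C1-C6 and N5-H5 break, and C1-N5 and C7-O9 change their bond order), by one reactant molecule and by the RGD1 data set, computed anew at B3LYP-D3(BJ)/def2-SVP; nothing else is shared by rule. The numbers of the class are counted over 47 of the reactions of this class from the RGD1 data set that we have computed anew, each with a path of our own that joins its two ends.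

An energy scale is needed at this point: unless something else is named, an energy here is an electronic energy at ωB97M-V/def2-TZVP on geometries from B3LYP-D3(BJ)/def2-SVP in the gas phase, and a barrier is counted from the minimum at the reactant end of the path. How high do the barriers of the class lie? The count over these reactions yields a median barrier of the class of 69.4 kcal/mol in electronic energy above the minimum at the reactant end of the path. Beside the median stands a 10th-percentile barrier of the class of 50.7 kcal/mol. The median is the anchor, a statement about the class and not about the molecule drawn above. What does the card say for this reaction when the reaction itself is withheld? Here the class card's estimate of 69.5 kcal/mol for the barrier in electronic energy above the minimum at the reactant end of the path at ωB97M-V/def2-TZVP//B3LYP-D3(BJ)/def2-SVP in the gas phase, made without this reaction, came out 14.3 kcal/mol too high. How reliable is such a procedure over the set? Its test gives a mean absolute error of 12.1 kcal/mol for the card's own estimate of the barrier in electronic energy (the median of the other members), each member left out in turn.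

The molecule's own path comes next. The located saddle point corresponds to a 55.2 kcal/mol barrier in electronic energy above the minimum at the reactant end of the path at ωB97M-V/def2-TZVP//B3LYP-D3(BJ)/def2-SVP in the gas phase. The product minimum is reached with a reaction energy of 17.8 kcal/mol in electronic energy between the minima at the two ends of the path at ωB97M-V/def2-TZVP//B3LYP-D3(BJ)/def2-SVP in the gas phase.

The same procedure can be asked about geometry. How far apart are the migrating carbon and its two partners at the saddle points of the class? The statistics hold a median C7-C6 length of 1.97 Å at the transition states of the class and a median C1-C6 length of 2.38 Å, with a 10th-percentile C1-C6 length of 2.14 Å. For the bond that takes up the cyano group, the class card's estimate of 1.99 Å for C7-C6 at the transition state, made without this reaction, came out 0.16 Å too long. For the bond that releases it, the class card's estimate of 2.39 Å for C1-C6 at the transition state, made without this reaction, came out 0.27 Å too long. On the hydrogen's side, the class card's estimate of 1.57 Å for O9-H5 at the transition state, made without this reaction, came out 0.08 Å too long, and the class card's estimate of 1.08 Å for N5-H5 at the transition state, made without this reaction, came out 0.02 Å too short. The optimised saddle point of this reaction itself has 1.83 Å for C7-C6 and 1.49 Å for O9-H5 and 2.12 Å for C1-C6 and 1.10 Å for N5-H5 at the transition state.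

How far has each bond come at that geometry? For this question, by bond order is meant the Wiberg bond order in the IAO basis, at B3LYP-D3(BJ)/def2-SVP. On that scale the transition state is central. Between the carbon transfer and the hydrogen transfer, at the transition state, C7-C6 is further along than O9-H5, and at the transition state, N5-H5 is less advanced than C1-C6. Within the hydrogen transfer, N5-H5 and O9-H5 are about equally far along at the transition state.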